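`COC(=O)[C@H]1[C@H](C(F)(F)F)[C@@H:1]2[C:3](=O)[O:9][C@H:2]1[CH:6]=[CH:8]2`

The bonds to name are C1-C3 and C2-O9, and you read them off the reaction as drawn: `COC(=O)[C@H]1[C@H](C(F)(F)F)[C@@H:1]2[C:3](=O)[O:9][C@H:2]1[CH:6]=[CH:8]2>>O=[C:3]=[O:9].COC(=O)[C@H]1[C@H](C(F)(F)F)[CH:1]=[CH:8][CH:6]=[CH:2]1`.

The step drawn here, read from left to right, is a retro-Diels-Alder loss of carbon dioxide from the bicyclic adduct of a 2-pyrone and an alkene.

What stands on the left? One molecule, `COC(=O)[C@H]1[C@H](C(F)(F)F)[C@H:1]2[CH:8]=[CH:6][C@@H:2]1[O:9][C:3]2=O`, a bicycle with C1 and C2 as its two bridgehead carbons. Three bridges of two atoms each span them: C3 and O9, which form the lactone bridge, with the carbonyl on C3; C8 and C6, which form the alkene bridge; and a saturated bridge of two further carbons. What stands on the right? Two molecules. One is carbon dioxide, `O=[C:3]=[O:9]`, made up of C3, O9 and the carbonyl oxygen. The other is `COC(=O)[C@@H]1C=CC=C[C@H]1C(F)(F)F`, a ring of six carbons with two double bonds, joined through a single bond.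

What happens to the two bonds you named? C1-C3 breaks, which parts a bridgehead from the carbonyl carbon. C2-O9 breaks, which parts the other bridgehead from the lactone oxygen. Which bonds are new? No pair of atoms is joined on the right that is unjoined on the left. Instead, C1-C8 rises to a double bond, C6-C2 rises to a double bond, and O9-C3 rises to a double bond. C8-C6 drops to a single bond.

What sits at the reacting atoms? C1 and C2 each carry one hydrogen. The ring carbon beside C1 bears the trifluoromethyl group, and the ring carbon beside C2 bears the methyl ester group.

Throughout this class one molecule becomes two; both reaction energies are differences between the separate, relaxed molecules of the two sides, product side less reactant side; a single level serves throughout, B3LYP-D3(BJ)/def2-SVP in the gas phase, for geometries and harmonic frequencies too; 298.15 K, every species an ideal gas at 1 atm.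

A correction of -15.0 kcal/mol leads from this step's reaction energy of -3.5 kcal/mol in electronic energy to -18.5 kcal/mol in free energy.

One molecule ends as two, so vibration has turned into free motion: the entropy term alone comes to -12.8 kcal/mol; the remaining -2.2 kcal/mol of the correction comes from zero-point energy and thermal enthalpy.

Taking every class together, over 8,144 computed steps in which one molecule becomes two, none larger than 24 non-hydrogen atoms, the corrections have their median at -15.1 kcal/mol; -17.1 kcal/mol to -13.3 kcal/mol holds four in five; where no class is known, take 15.1 kcal/mol off the electronic reaction energy and keep a margin of 2.0 kcal/mol. The margin is too narrow for some kinds of splitting, though, which take off about 18 kcal/mol.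

The 384 steps counted for this class have their median correction at -15.2 kcal/mol, and four in five of the corrections lie between -15.6 kcal/mol and -14.8 kcal/mol; this step's own correction lies inside that range.

The reaction energy in free energy of a further step of this class is estimated by its electronic reaction energy less 15.2 kcal/mol, the margin being 0.4 kcal/mol (how far that range reaches from its median); a margin here is on the correction alone, not on the reaction energy's own accuracy.

On this step, by the count of molecules alone, -3.5 kcal/mol less 15.1 kcal/mol gives -18.6 kcal/mol, 0.1 kcal/mol from the computed -18.5 kcal/mol: inside the count's margin of 2.0 kcal/mol.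

The class's rule, worked likewise: -3.5 kcal/mol less 15.2 kcal/mol gives -18.7 kcal/mol, 0.2 kcal/mol from the computed -18.5 kcal/mol, inside the class's margin of 0.4 kcal/mol; of the two the rule by the count of molecules lands nearer.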